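Begin with the neighbours of the moving bond: each molecule carries a chlorine on the benzene ring at one side of it and a hydrazone chain on the partner ring at the other side. `Clc1c(N/N=[CH:4]/[c:8]2[c:3](-[c:5]3[cH:2]ccc[c:7]3[Cl:6])[cH:1]ccc2)c(Cl)cnc1`, case A, has a benzene partner, and its chain runs on through two linked nitrogens to a dichloropyridine. `[c:15]1([c:14]([cH:12]cc(c1)Cl)-[c:13]1[n:18]c2n([c:17]1/[CH:16]=N/N/C(=N\[H])N)ccs2)[Cl:10]`, case B, has an imidazole partner fused to a thiazole, its chain ends in a guanidine, and its benzene ring holds a second chlorine. In each the step is a rotation around the bond between two aromatic rings, through the plane. What differs at the moving part is the partner ring: six-membered with carbon all round in case A, five-membered with a ring nitrogen in case B. The origin of both geometries and energies is a neural network potential, OrbMol v2.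

Take case A first, where C3 sits in the chain-bearing ring and C5 in the chlorinated one. Of the four atoms beside the axis of case A, C8 bears an alkene or imine carbon, C1 bears a hydrogen, C7 bears a chlorine and C2 bears a hydrogen. In the flat form of case A C7 lines up with C1, and C2 with C8. The angle between the two ring planes of case A goes from about 70° in the first minimum to 6° in the transition structure and to about 80° in the second minimum. C8-C4 of case A turns as well on the way. Where C7 of case A passes C1, Cl6···H1 closes to 2.24 Å in the transition structure.

Now the other drawing, where the sulfur lies in the outer ring, away from C13, and a bridgehead nitrogen joins the fused pair. Of the four atoms beside the axis of case B, C15 bears a chlorine, C12 bears a hydrogen, C17 bears an alkene or imine carbon and N18 is bare. In the flat form of case B C17 lines up with C12, and N18 with C15. The twist about C13-C14 of case B moves from about 75° through 7° at the transition state to about 70°. The torsion angle C17-C13-C14-C15 of case B is 172° in the transition state. Where C17 of case B passes C12, H16···H12 closes to 1.85 Å at the saddle point. Where N18 of case B passes C15, the nearest approach is N18···Cl10 at 2.87 Å. C13-C14 of case B is 1.48 Å at all three points. The angle C13-C14-C12 of case B is 120° at all three points.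

Put the two walks side by side: the chain-bearing carbon passes a ring carbon with a hydrogen in both, while the chlorine passes a hydrogen in case A and a bare ring nitrogen in case B. With that pairing written down, on to the energies. Barriers count from the starting minimum, as gas-phase electronic energy. The computation returns a climb of 20.0 kcal/mol to the saddle point for case A and a barrier of 9.4 kcal/mol for case B. Each barrier comes from one starting conformer only. The end minus the start of case A comes to 0.4 kcal/mol, and the two count as level. The end of case B lies at 0.1 kcal/mol against the start, which counts as level. Each molecule has a single located transition state here, and more may exist. A note for later on where these numbers come from. The potential stands in for ωB97M-V in def2-TZVPD. Now the comparison itself. Case A has the higher barrier, 10.6 kcal/mol above that of case B. The partner ring, the chain ends and the second chlorine all change together between the two drawings. These are different molecules, so a gap in barrier need not come from the axis alone.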